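Question: how high is the barrier for the ring closure between `C[CH:6]=[C:4]=O` and `[CH2:7]=[CH:8]OCC`, and how does that number depend on the level at which it is evaluated?

Answer. Two bonds have to be made: C6-C8 forms and C4-C7 forms. Nothing is broken outright. C6-C4, drawn double in `C[CH:6]=[C:4]=O`, drops to a single bond, and C7-C8, drawn double in `CCO[CH:8]=[CH2:7]`, drops to a single bond as well. C6 carries a methyl group and C4 carries the carbonyl oxygen; C8 carries the ethoxy group and C7 is the methylene end. Joining C6 to C8 and C4 to C7 links the four labelled carbons in a cycle, so the product `CCO[C@@H:8]1[CH2:7][C:4](=O)[C@H:6]1C` is a four-membered ring that keeps its carbonyl group at C4, with the methyl and ethoxy groups on neighbouring ring carbons. The whole change is written `C[CH:6]=[C:4]=O.CCO[CH:8]=[CH2:7]>>CCO[C@H:8]1[C@H:6](C)[C:4](=O)[CH2:7]1`.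

The saddle point and the minima on both sides were optimised at B3LYP-D3(BJ)/def2-SVP in the gas phase; the other levels are single points on those geometries. How high does the saddle point lie, and what does the ring closure give back? A convention is needed to begin: barriers are counted from the separated molecules; unless something else is named they are given in electronic energy, in the gas phase, at B3LYP-D3(BJ)/def2-SVP.

With the geometry's own method, the step has a 13.5 kcal/mol barrier in electronic energy above the separated molecules at B3LYP-D3(BJ)/def2-SVP in the gas phase. For the balance of the two sides the computed value is a -26.1 kcal/mol reaction energy in electronic energy between the separate, relaxed molecules of the two sides at B3LYP-D3(BJ)/def2-SVP in the gas phase.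

What does the second level say about the same saddle point? Here the calculation finds a 17.1 kcal/mol barrier in electronic energy above the separated molecules at B3LYP/6-31G(d)//B3LYP-D3(BJ)/def2-SVP in the gas phase. As for the shift, going from B3LYP-D3(BJ)/def2-SVP to B3LYP/6-31G(d)//B3LYP-D3(BJ)/def2-SVP, in electronic energy in the gas phase, raises the barrier, counted from the separated molecules, by 3.7 kcal/mol. The product side comes out with a -22.6 kcal/mol reaction energy in electronic energy between the separate, relaxed molecules of the two sides at B3LYP/6-31G(d)//B3LYP-D3(BJ)/def2-SVP in the gas phase.

And the third level? The single points yield a 16.2 kcal/mol barrier in electronic energy above the separated molecules at B3LYP-D3(BJ)/def2-TZVP//B3LYP-D3(BJ)/def2-SVP in the gas phase. The ring closure is assigned a -19.8 kcal/mol reaction energy in electronic energy between the separate, relaxed molecules of the two sides at B3LYP-D3(BJ)/def2-TZVP//B3LYP-D3(BJ)/def2-SVP in the gas phase. Against the geometry's own level, going from B3LYP-D3(BJ)/def2-SVP to B3LYP-D3(BJ)/def2-TZVP//B3LYP-D3(BJ)/def2-SVP, in electronic energy in the gas phase, raises the barrier, counted from the separated molecules, by 2.7 kcal/mol. Outside that comparison, ωB97M-V/def2-TZVP, which benchmarks usually find more accurate, gives this step a reaction energy of -26.9 kcal/mol on the same geometries.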